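Read as drawn, the reaction `C=C[C:3]#[N+:6][O-:5].C/[N:4]=[CH:7]/CC(F)(F)F>>C=C[C:3]1=[N:6][O:5][C@@H:7](CC(F)(F)F)[N:4]1C` puts a vinyl group on C3 and a methyl group on N4, while C7 carries a hydrogen atom and a methylene group, and that methylene group bears a trifluoromethyl group. The step drawn here, read from left to right, is a 1,3-dipolar cycloaddition of a nitrile oxide to an imine. The nitrile oxide is the chain that runs from C3 through N6 to O5: C3 is triply bonded to N6, N6 bears the formal positive charge, and O5, the terminal atom, bears the formal negative charge. The vinyl group is the one substituent on this chain, and N6 and O5 carry nothing beyond their bonds within it. The imine is built around the double bond N4-C7, with the methyl group on its nitrogen and the carbon chain on C7. The three fluorine atoms all stand on the carbon beyond the methylene group, so none of them is bonded to a reacting atom, and the methylene group links their carbon to C7.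

Across the arrow, two bonds form. C3-N4 joins the carbon end of the nitrile oxide to the imine nitrogen, and O5-C7 joins its oxygen end to the imine carbon. N4-C7 drops to a single bond. C3-N6, drawn triple on the left, is drawn double on the right. N6-O5 is drawn single on both sides, and the formal charges on N6 and O5 are absent from the product. The product ring runs from C3 to N6, on to O5, C7 and N4, and back to C3. Each group stays where it stood: the vinyl group remains on C3, with its carbon-carbon double bond drawn unchanged, and the methyl group remains on N4. C7 keeps its hydrogen atom and its methylene group, is now also bonded to O5 and N4, and is drawn as a stereocentre. Neither N6 nor O5 carries a substituent outside the ring. The drawn structures give the two ends of the step and leave open how far each bond has changed between them. At the saddle point, the reacting atoms C3, N4, C7, O5 and N6 form a ring of five atoms.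

A bond's progress is the share made of its change in Wiberg bond order from end to end of the path; the energies, electronic, in the gas phase, at B3LYP-D3(BJ)/def2-SVP, count from the complex of the two partners. The step has a barrier of 13.9 kcal/mol and a reaction energy of -30.8 kcal/mol. At the saddle point C3-N4 measures 2.04 Å (bond order 0.32) and O5-C7 measures 2.45 Å (bond order 0.16). There the two forming bonds have come 23% of their way on the mean; in its class, 35 steps computed alike, the median is 24% and eight of ten lie between 20% and 27%: this step lies inside that span. Halved at the median of their reaction energies, -33.2 kcal/mol, these steps show a median of 23% at the saddle points of the more downhill half and of 25% in the other half: in this class the bonds have come less far at the saddle points of the more downhill steps; this step is of the less downhill half. Three classes computed alike, in the order of their median reaction energies, each with that median and with the median of how far the bonds have come at its saddle points: a diimide reduction of an alkene, 231 steps: -71.4 kcal/mol, 21%; this step's class, 35 steps: -33.2 kcal/mol, 24%; a 1,3-dipolar cycloaddition of a diazo compound to a carbonyl group, 58 steps: -9.7 kcal/mol, 43%. A next step of this step's class has 4 points to allow for around the class's median: eight of ten or more of its steps keep within that; less far the more downhill that next step is.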